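The bonds at stake can be read off `C/[CH:9]=[CH:7]\N.N[CH:2]=[O:6]>>C[CH:9]1[CH:2](N)[O:6][CH:7]1N`: C9-C2 and C7-O6 form, and C7-C9 and C2-O6 each drop to a single bond. What changes in this step is this: a carbon-carbon bond forms, a carbon-oxygen bond forms, a carbon-carbon double bond becomes a single bond and a carbon-oxygen double bond becomes a single bond; the class of this step holds steps that start from two molecules, taken from a public data set and computed anew, that share one pattern of such changes with it. In the steps of one class the same bonds change and the same ones share an atom; the members have at most 10 non-hydrogen atoms. One molecule, `C/[CH:9]=[CH:7]\N`, is an enamine, a three-carbon chain with an amino group at one end. Its double bond joins C9 and C7. C9 bears a methyl group and one hydrogen, C7 bears an amino group and one hydrogen, and the drawing places the methyl and amino groups on the same side of that double bond. The other molecule, `N[CH:2]=[O:6]`, is formamide. Its carbonyl group joins C2 to O6, and C2 also bears an amino group and one hydrogen. The pairing links the methyl-bearing carbon to the carbonyl carbon and the amino-bearing carbon to the carbonyl oxygen. At the saddle point the reacting atoms form a ring of four atoms. The product, `C[CH:9]1[CH:2](N)[O:6][CH:7]1N`, is an oxetane: its new ring holds three carbons and one oxygen, O6 now bears two carbons, C2 and C7 each bear an amino group and one hydrogen, and C9 bears a methyl group and one hydrogen. The two barriers are taken from the separated molecules; one level serves throughout, B3LYP-D3(BJ)/def2-SVP, for geometries and harmonic frequencies too; free energies are for ideal gases at 1 atm each, 298.15 K; in this class two molecules meet at the saddle point. A free energy of activation holds more than the electronic barrier: the changes in zero-point energy and thermal enthalpy, and the entropy change times minus the temperature. In free energy the barrier of this step reads 55.3 kcal/mol, in electronic energy 40.7 kcal/mol: they differ by the correction, +14.6 kcal/mol. The entropy term alone comes to +14.0 kcal/mol: at the saddle point two molecules move as one unit, and free motion has turned into vibration. The class is counted over 181 steps: their median correction is +13.7 kcal/mol, and four in five of them fall between +12.1 kcal/mol and +15.3 kcal/mol; the step told here lies inside that range. To estimate a further step of this class, add 13.7 kcal/mol to its electronic barrier and expect to be within 1.6 kcal/mol, as for at least four in five counted steps. 40.7 kcal/mol plus 13.7 kcal/mol makes 54.4 kcal/mol; computed: 55.3 kcal/mol; the gap, 0.9 kcal/mol, lies inside the margin.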